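A: Take `C[C:8]1(C)[C:4](=[O:7])[NH:9]1`. A ring of three atoms, C8, C4 and N9, with O7 double-bonded to C4 and two methyl groups on C8. The products are `[O+:7]#[C-:4]` and `C[C:8](C)=[NH:9]`. The forecaster thought at once of C4 leaving with O7 as a small stable molecule.

B: As drawn, C8-C4 breaks and N9-C4 breaks. How did the forecaster picture the motion?

A: It reasoned that both ring bonds to C4 would give way in one motion but unevenly. The forecaster pictured C4 sliding out sideways, so that one bond should already be stretched while the other would still be catching up.

B: Which of the two was thought to be the stretched one?

A: The forecaster argued, mistakenly, that the lone pair on N9 could feed toward the carbonyl as N9-C4 lengthens; such donation in fact strengthens that bond and fades as the bond stretches. It reasoned that C4, pulled away from nitrogen, would begin to look acylium-like. The forecaster thought that the methyl groups on C8 could support some positive character there, but it judged that their main role would be to make the imine comfortable. It therefore expected N9-C4 to be the more broken bond at the saddle point, and it expected C8-C4 to be stretched too, though to a shorter distance.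

B: And the height of the barrier?

A: The forecaster reasoned that opening the small ring and expelling a stable molecule should push the reaction forward. It also thought that two sigma bonds would have to weaken jointly, so it expected a real climb. The forecaster judged that the bonds would be partly broken at the top, and it concluded that the saddle point would be central.

B: Then the geometry. Where do the two ring bonds start?

A: The optimised ring has C8-C4 measuring 1.48 Å at the reactant end of the path and N9-C4 measuring 1.36 Å.

B: And N9-C4 at the top?

A: The saddle point shows N9-C4 measuring 2.05 Å at the transition state. On that distance, the forecast of 2.05 Å for N9-C4 was exactly right, which counts as a hit.

B: What about the carbon-carbon bond?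

A: There the structure has C8-C4 measuring 1.53 Å. The forecast of 1.90 Å for C8-C4 was 0.37 Å too long.

B: What does the mode at the saddle point move?

A: The structure has a single imaginary frequency of 544i cm-1. Within it, N9-C4 makes up 74% of the stretching of the two breaking bonds in the imaginary mode, and C8-C4 makes up 26% of the stretching of the two breaking bonds in the imaginary mode.

B: Lengths are one measure. What do the bond orders say?

A: A convention is needed here: by bond order is meant the Wiberg bond order in the IAO basis, by charge the IAO charge, at B3LYP-D3(BJ)/def2-SVP. The calculation finds an N9-C4 bond order of 0.54 at the transition state and a C8-C4 bond order of 0.90. The two bonds that stay show a C4-O7 bond order of 2.18 and a C8-N9 bond order of 1.10.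

B: How far along is each breaking bond, counted as progress?

A: N9-C4 has made 54% of its change in bond order, whereas C8-C4 has made 1% of its change in bond order. As a mean, the two breaking bonds have made 27% of their change in bond order on average.

B: Where does that put the saddle point on the path?

A: The path runs in one stage. As to its place, the blind forecast that the transition state would be central does not hold: the saddle point is early.

B: Does charge move on N9?

A: The nitrogen carries a charge of -0.41 e on N9 at the reactant end of the path and then a charge of -0.59 e on N9 at the transition state.

B: Now the energies. By which convention?

A: For these, unless something else is named, an energy here is an electronic energy at M06-2X/def2-TZVP on geometries from B3LYP-D3(BJ)/def2-SVP in the gas phase, and a barrier is counted from the minimum at the reactant end of the path. From end to end the computed path has a reaction energy in electronic energy between the minima at the two ends of the path at M06-2X/def2-TZVP//B3LYP-D3(BJ)/def2-SVP in the gas phase that comes to -13.6 kcal/mol.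

B: How high is the climb?

A: The fragmentation has a barrier in electronic energy above the minimum at the reactant end of the path at M06-2X/def2-TZVP//B3LYP-D3(BJ)/def2-SVP in the gas phase that comes to 37.2 kcal/mol. Set against this value, the blind forecast of 32.0 kcal/mol for the barrier in electronic energy above the minimum at the reactant end of the path at M06-2X/def2-TZVP//B3LYP-D3(BJ)/def2-SVP in the gas phase was 5.2 kcal/mol too low.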